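`Cc1cc[c:7]([O:1]/[CH:2]=[N:3]/c2ccccc2)cc1`

A: Start with what is drawn. C7 is a ring carbon of an aryl group that has a methyl group opposite it on the ring, and C7 carries O1. O1 sits on C2, which bears one hydrogen and a double bond to N3. N3 bears a phenyl ring.

B: And on the other side of the arrow?

A: N3 carries both rings there, and C2 carries a hydrogen and a doubly bonded O1. The step as drawn is `Cc1cc[c:7]([O:1]/[CH:2]=[N:3]/c2ccccc2)cc1>>Cc1cc[c:7]([N:3](c2ccccc2)[CH:2]=[O:1])cc1`. As drawn, from left to right, this step is a Chapman rearrangement.

B: Which bonds have to change to get from one side to the other?

A: C7-N3 forms and C7-O1 breaks. O1-C2 rises to a double bond and C2-N3 drops to a single bond.

B: So C2 keeps all its partners?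

A: Yes, C2 stays bonded to O1, to N3 and to its hydrogen. The methyl-bearing ring is what moves, from O1 to N3, and the phenyl ring stays on N3 throughout.

B: What would someone expect who has only these structures to look at?

A: The forecaster reasoned that N3 would attack C7 as a nucleophile. It expected a demanding substitution at that ring carbon. The methyl group was thought to give the ring no help. The forecaster judged N3 to be a moderate nucleophile because its lone pair would be spread into the phenyl ring. It argued that the geometry would force N3 to attack at a poor angle. All of this should push the barrier up, the forecaster concluded.

B: And where should the transition state lie in that picture?

A: The forecaster argued that the new carbonyl would give a strong driving force, so the transition state should be central.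

B: What about the two bonds at C7, and the form of the path?

A: It reasoned that C7-N3 would change before C7-O1. The path should run in one stage through a single transition state.

B: Then let us walk along the path. What do the numbers refer to?

A: For everything that comes now, energies are given in electronic energy at B3LYP-D3(BJ)/def2-SVP in the gas phase, unless something else is named, and a barrier is counted from the minimum at the reactant end of the path. By bond order is meant the Wiberg bond order in the IAO basis, by charge the IAO charge.

B: Take a point on the reactant side of the top. Where do N3 and O1 stand relative to C7?

A: In the calculation, at 26% of the stretch of the path in which the bonds change the electronic energy at B3LYP-D3(BJ)/def2-SVP in the gas phase is 35.9 kcal/mol above the minimum at the reactant end of the path, with C7-N3 at 2.08 Å (bond order 0.18), C7-O1 at 1.60 Å (0.78).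

B: Where on the path is the top?

A: The transition state comes at 46% of the stretch of the path in which the bonds change. The blind forecast that the transition state would be central holds: judged by how far the bond changes have come, the transition state is central.

B: How high is it?

A: The climb comes out as a 45.2 kcal/mol barrier in electronic energy above the minimum at the reactant end of the path at B3LYP-D3(BJ)/def2-SVP in the gas phase. Beside it stands a 45.8 kcal/mol barrier in electronic energy above the minimum at the reactant end of the path at ωB97M-V/def2-TZVP//B3LYP-D3(BJ)/def2-SVP in the gas phase. The blind forecast of 40.0 kcal/mol for the barrier in electronic energy above the minimum at the reactant end of the path at B3LYP-D3(BJ)/def2-SVP in the gas phase came out 5.2 kcal/mol too low.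

B: Now the form of the path.

A: The blind forecast that the path would run in one stage holds: along the path the bonds change in one stage.

B: And the two bonds at C7, taken one against the other?

A: Each has its own midpoint on the path: C7-N3 reaches half of its change at 49% of the stretch of the path in which the bonds change, and C7-O1 reaches half of its change at 46% of that stretch. The blind forecast that C7-N3 would change before C7-O1 along the path stays open: the calculation does not settle it.

B: What is there to look at at C7 on the far side of the top?

A: On the descent, at 75% of the stretch of the path in which the bonds change the electronic energy at B3LYP-D3(BJ)/def2-SVP in the gas phase is 26.3 kcal/mol above the minimum at the reactant end of the path, with C7-N3 at 1.68 Å (bond order 0.82), C7-O1 at 2.10 Å (0.12). The point at 75% of that stretch is not the path's end: its energy stands 44.2 kcal/mol above the minimum at the product end of the path. The whole step has a reaction energy of -17.9 kcal/mol in electronic energy between the minima at the two ends of the path at B3LYP-D3(BJ)/def2-SVP in the gas phase.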